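`ClC[C:3](CCl)=[O+:2][O-:7].[OH2:1]>>ClC[C:3](CCl)([O:2][OH:7])[OH:1]`

`ClC[C:3](CCl)=[O+:2][O-:7].C[OH:1]>>C[O:1][C:3](CCl)(CCl)[O:2][OH:7]`

Taken from left to right as drawn, the one reaction is an addition of the O-H bond of a single water or alcohol molecule across a carbonyl oxide, computed in the gas phase and so is the other.

The one change between the two structures is the group on O1: hydrogen in the hydrogen member, methyl in the methyl member. On the left-hand side of each reaction stands a carbonyl oxide, with C3 carrying two chloromethyl groups and double-bonded to O2, a positive formal charge on O2 and a negative one on O7. Its partner is water in the hydrogen member and methanol in the methyl member. On the right-hand side stands one molecule, in which C3 is bonded to O1 and O2, and O7 carries the former H1. In both reactions the right-hand side has the new bonds C3-O1 and O7-H1, O1-H1 is lost, C3-O2 drops to a single bond, and the two formal charges are gone. The changed group is bonded to O1 on each side, an atom whose bonds change: O1 also carries H1 on the left-hand side and C3 on the right-hand side.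

In the solvent model no structure is relaxed again: reactants and products stand as optimised in the gas phase; neither the kind of energy nor the level changes: each number is an electronic reaction energy at B3LYP-D3(BJ)/def2-SVP; either member's reaction energy is a difference between the separate, relaxed molecules of the two sides: right-hand side less left-hand side; which member has the lower, that is the more negative, reaction energy is said only for differences above 1.0 kcal/mol. In the gas phase the reaction energy of the hydrogen member is -50.0 kcal/mol and that of the methyl member -50.7 kcal/mol; the two differ by 0.7 kcal/mol: too close to call. Taken in a conductor-like polarizable continuum model of acetonitrile, the reaction energy is -44.1 kcal/mol in the hydrogen member's case and -45.2 kcal/mol in the methyl member's, so that the methyl member lies 1.1 kcal/mol lower. The difference, the methyl member's reaction energy less the hydrogen member's, is what a formal exchange would cost or give: the methyl member's reaction forwards together with the hydrogen member's backwards. The step from the gas phase to the conductor-like model of acetonitrile changes the reaction energy of the hydrogen member by +5.9 kcal/mol and that of the methyl member by +5.5 kcal/mol; with its sign, the difference is -0.7 kcal/mol before and -1.1 kcal/mol after the change, 0.4 kcal/mol apart. From 95 reactions of this class 132 pairs were formed and counted: a pair's difference changes by a median of 0.6 kcal/mol, against 6.8 kcal/mol for a reaction energy alone, both as sizes; in eight pairs out of ten the change is 1.6 kcal/mol or less; 87 pairs can be ranked in the gas phase, and in the conductor-like model of acetonitrile the ranking is unchanged in 79, reversed in none and lost, as too close, in 8; this pair was itself counted. If the pair is a new one of this class, take the difference as it stands in the gas phase and use that value in the conductor-like model of acetonitrile: eight pairs out of ten stay within 1.6 kcal/mol; in 79 of the 87 ranked pairs the lower member stays the same; single reaction energies are shifted at least twice as much, 6.8 kcal/mol against 0.6 kcal/mol in the median; agreement between the two settings is counted; the accuracy of the continuum model is a separate matter. This pair's own difference changes by 0.4 kcal/mol between the two settings, within the rule's 1.6 kcal/mol; the call is too close in the gas phase; in the conductor-like model of acetonitrile the lower reaction energy belongs to the methyl member.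

How often such an estimate holds was counted on some computed cases of the class; for further cases it may hold less often.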